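In `CC(C)[C:7]1=[CH:5][CH2:9][N:4]=[N:3][C@H:2]1C>>CC(C)/[C:7]([CH:5]=[CH2:9])=[CH:2]/C.[N:4]#[N:3]` the bonds to be broken are C9-N4 and C2-N3, and no bond forms between atoms that were apart. As drawn, from left to right, this step is a retro-Diels-Alder loss of dinitrogen from a 3,6-dihydropyridazine to a diene.

The reactant is a six-membered ring, read round as C2, N3, N4, C9, C5, C7 and back to C2. It holds two double bonds as drawn, one between N3 and N4 and one between C5 and C7, and these stand opposite each other across the ring. C2 and C9 lie between them, each bonded to one nitrogen and to one carbon of the carbon-carbon double bond. The two nitrogens carry no substituent. The two carbons that lose nitrogen differ as drawn: C2 is a stereocentre bearing a methyl group and a hydrogen, while C9 is a methylene carbon bearing two hydrogens. C7 bears the isopropyl group and no hydrogen, and C5 bears one hydrogen.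

Two breaks open the ring at two places, and N3 and N4 depart as a separate molecule of dinitrogen, in which N3-N4 rises to a triple bond. In the carbon chain that remains, C9-C5 rises to a double bond, C7-C2 rises to a double bond, and C5-C7 drops to a single bond. The product is an open-chain diene with a terminal methylene at C9. The stereocentre at C2 is gone, and the new double bond is drawn with the methyl group on C2 opposite the isopropyl group on C7.

Geometries from B3LYP-D3(BJ)/def2-SVP; on them electronic energies in the gas phase, barriers from the reactant at its lowest located minimum. This step's barrier reads 13.3 kcal/mol at B3LYP/def2-SVP and 13.1 kcal/mol at B3LYP-D3(BJ)/def2-SVP, a move by -0.2 kcal/mol. In its class, 326 steps computed alike, the same change comes to -0.2 kcal/mol in the median and to between -0.8 kcal/mol and +0.4 kcal/mol in eight of ten: this step lies inside that span. Between B3LYP/def2-SVP and B3LYP-D3(BJ)/def2-SVP the class's median move is small, -0.2 kcal/mol: on a next step of this class computed alike it is the allowance that counts: 0.6 kcal/mol around the barrier at B3LYP/def2-SVP with the median added, as in eight of ten or more of these steps. For this step the sum is 13.1 kcal/mol and the barrier at B3LYP-D3(BJ)/def2-SVP 13.1 kcal/mol: 0.0 kcal/mol apart, within the allowance.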